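`O=C1C[NH:6][CH2:7][NH:9][C:1]1=O`

You have four bonds to watch here, N6-C1, N9-C1, C7-N6 and C7-N9, in the reaction drawn as `O=C1C[NH:6][CH2:7][NH:9][C:1]1=O>>[NH:9]=[CH2:7].O=C1C[NH:6][C:1]1=O`. The steps classed with this one are steps that start from one molecule, taken from a public data set and computed anew; they share one pattern of bonds with it: a carbon-nitrogen bond forms, two carbon-nitrogen bonds break and a carbon-nitrogen single bond becomes a double bond. For the class it counts which bonds change and which of them share an atom, nothing else in the molecule; no member has more than 10 non-hydrogen atoms.

What is the starting molecule? It is a single six-membered ring of four carbons and two nitrogens. Walk round it from C1 and you meet N9, then C7, then N6, then a methylene carbon, then a ketone carbon that is bonded back to C1. C1 bears a doubly bonded oxygen and forms an amide with N9. N6 and N9 each carry one hydrogen. C7 carries two hydrogens, and its only other neighbours are N6 and N9.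

What has to happen at these atoms? N6-C1 forms and N9-C1 breaks, which hands C1 from one nitrogen to the other. C7-N6 breaks, and C7-N9 rises to a double bond. At the saddle point C1, N6, C7 and N9 form a ring of four atoms.

What comes out? Two molecules do. One is methanimine, `[CH2:7]=[NH:9]`, made of C7 and N9. The other, `O=C1C[NH:6][C:1]1=O`, is a four-membered ring, closed by the new bond, in which N6 stands between C1 and the methylene carbon.

Both barriers are electronic energies in the gas phase, counted from the minimum at the reactant end of the path, on geometries from B3LYP-D3(BJ)/def2-SVP. At B3LYP/def2-SVP this step's barrier is 76.6 kcal/mol, at B3LYP-D3(BJ)/def2-SVP 75.8 kcal/mol: a move by -0.8 kcal/mol. For that change the class's median is -0.7 kcal/mol over 162 steps computed alike; eight of ten lie between -1.6 kcal/mol and +0.2 kcal/mol; this step lies inside that span. The class moves by -0.7 kcal/mol in the median, by less than its allowance; on a single step the median may help or not; what carries over to a next step computed alike is the barrier at B3LYP/def2-SVP plus the class's median, with an allowance of 0.9 kcal/mol, as an estimate of the barrier at B3LYP-D3(BJ)/def2-SVP: eight of ten or more of the counted steps lay inside. With nothing added this step's barriers at B3LYP/def2-SVP and at B3LYP-D3(BJ)/def2-SVP lie 0.8 kcal/mol apart; the sum with the median, 75.9 kcal/mol, is 0.1 kcal/mol off, within the allowance. This step is one of the 162 steps counted.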